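The forecaster could see the two drawn structures, the list of bonds that change, and the method to be used; no computed length, charge or energy was at hand. The reactant is `C/[C:2](=[CH:6]\N)[C@H:5](C)[OH:7]` and the product is `C/[C:2]([C@@H:6](N)[OH:7])=[CH:5]\C`. As drawn, the hydroxyl oxygen O7 sits on the saturated carbon C5, which is joined to C2, and C2 carries a double bond to C6, the carbon that bears the amino group. In the step C5-O7 breaks and C6-O7 forms. C2-C6 drops to a single bond, and C5-C2 rises to a double bond. No bond to hydrogen changes. The reacting atoms C5, C2, C6 and O7 make up a ring of four atoms at the saddle point.

The forecaster reasoned that a migrating oxygen bridging both ends of the three-carbon unit could not keep good overlap with both termini at once. It reasoned further that the carbon framework would take on cationic character while the oxygen carried negative charge, so that the passage should be costly in the absence of a medium. The forecaster argued that the nitrogen lone pair could donate into C6 as positive charge built up, and it expected this to bring the barrier somewhat below that of an allylic alcohol lacking the amino group. Reactant and product were expected to be of comparable stability, so the forecaster concluded that the transition state should sit in the middle of the path. Both carbon-oxygen distances were expected to be long and alike. The forecaster thought that the breaking bond would be the marginally shorter one, since support from nitrogen at C6 should let the new bond begin forming from slightly farther away.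

The geometry comes before the energy. In the optimised reactant the oxygen is held with a C5-O7 distance of 1.43 Å at the reactant end of the path, and the bond that replaces it ends with a C6-O7 distance of 1.43 Å at the product end of the path. At the saddle point the forming contact shows a C6-O7 distance of 2.26 Å at the transition state. The forecast of 2.15 Å for C6-O7 is 0.11 Å shorter than the calculated value and counts as a hit. The departing contact in the same structure shows a C5-O7 distance of 2.22 Å. On this second distance, the forecast of 2.05 Å for C5-O7 is 0.17 Å shorter than the calculated value.

How far each bond has come is a separate question from its length, and a convention is needed to answer it: the charges are IAO charges and the bond orders are of Wiberg's kind, in the IAO basis, at B3LYP-D3(BJ)/def2-SVP. By that count C5-O7 stands at 68% of its change in bond order at the transition state, and C6-O7 stands at 30% of its change in bond order. For the pair, the two forming and breaking bonds have made 49% of their change in bond order on average. As to the place of the saddle point on the path, the blind forecast that the transition state would be central holds: this is a central transition state.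

The charges can be followed atom by atom. The oxygen goes from a charge of -0.55 e on O7 at the reactant end of the path to a charge of -0.81 e on O7 at the transition state. C6 goes from a charge of -0.04 e on C6 at the reactant end of the path to a charge of 0.11 e on C6 at the transition state, and C5 from a charge of 0.12 e on C5 at the reactant end of the path to a charge of 0.03 e on C5 at the transition state.

What remains is the energy, and its convention has to be fixed beforehand: the level is ωB97M-V/def2-TZVP//B3LYP-D3(BJ)/def2-SVP in the gas phase and the energies are given in electronic energy, unless something else is named; a barrier is counted from the minimum at the reactant end of the path. The two minima are separated by a 0.7 kcal/mol reaction energy in electronic energy between the minima at the two ends of the path at ωB97M-V/def2-TZVP//B3LYP-D3(BJ)/def2-SVP in the gas phase. For the passage of O7 across the four-atom ring the calculation gives a barrier in electronic energy above the minimum at the reactant end of the path at ωB97M-V/def2-TZVP//B3LYP-D3(BJ)/def2-SVP in the gas phase that comes to 55.8 kcal/mol. The blind forecast of 42.0 kcal/mol for the barrier in electronic energy above the minimum at the reactant end of the path at ωB97M-V/def2-TZVP//B3LYP-D3(BJ)/def2-SVP in the gas phase lies 13.8 kcal/mol under the calculated value.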